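`O=c1o[cH:6][cH:9][cH:3][cH:5]1.COB(OC)/[CH:8]=[CH:7]/C>>COB(OC)[C@@H:8]1[C@H:5]2C(=O)O[C@H:6]([CH:9]=[CH:3]2)[C@H:7]1C`

`O=c1o[cH:6][cH:9][cH:3][cH:5]1.C/[CH:8]=[CH:7]/C>>C[C@@H:8]1[C@H:5]2C(=O)O[C@H:6]([CH:9]=[CH:3]2)[C@H:7]1C`

As drawn, from left to right, either reaction is a Diels-Alder reaction of a 2-pyrone with an alkene.

Both members start from the same pyrone, a six-membered ring of five carbons and one oxygen. The carbonyl carbon sits between the ring oxygen and C5, and going on around the ring from C5 you meet C3, C9 and C6, which closes back onto the ring oxygen. As drawn, C5-C3 and C9-C6 are the ring's two carbon-carbon double bonds, with the single bond C3-C9 between them. The partner in each member is an open-chain alkene, drawn trans, with its double bond between C8 and C7, and C7 carries a methyl group in both.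

Two bonds form: C5-C8 and C6-C7. C8-C7, C5-C3 and C9-C6 each drop to a single bond, and C3-C9 rises to a double bond. No bond is drawn as breaking, so the ring ester stays in the product.

The one change is the group on C8. In the dimethoxyboryl member, C8 carries a boron atom with two methoxy groups on it; in the methyl member, C8 carries a methyl group. Either way the group sits directly on a reacting atom, the alkene carbon that bonds to C5.

The products are bridged bicycles. C5 and C6 are the bridgeheads, linked three ways: through the carbon and oxygen of the ester, through C3 and C9, and through C8 and C7. The dimethoxyboryl member gives `COB(OC)[C@H]1[C@H](C)[C@H]2C=C[C@@H]1C(=O)O2`, and the methyl member gives `C[C@H]1[C@H](C)[C@H]2C=C[C@@H]1C(=O)O2`.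

Both kinds of energy are computed on one set of geometries, optimised at B3LYP-D3(BJ)/def2-SVP, with the harmonic frequencies from there; all barriers here come from one level, B3LYP-D3(BJ)/def2-SVP, in the gas phase; at 1.0 kcal/mol or less a gap counts as too close to call; a barrier means, for both members, the height above the separated molecules; for the free energies every molecule counts as an ideal gas at 1 atm and 298.15 K; at the saddle point the two molecules move as one: of two molecules' translation and rotation only one molecule's is left, and the free energy counts that loss where the electronic energy does not.

The dimethoxyboryl member's barrier stands at 12.7 kcal/mol and the methyl member's at 17.9 kcal/mol in electronic energy, a gap of 5.2 kcal/mol with the dimethoxyboryl member as the lower.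

In free energy the calculation gives 28.6 kcal/mol for the dimethoxyboryl member and 32.6 kcal/mol for the methyl member; between the two lies a gap of 4.0 kcal/mol, the dimethoxyboryl member being the lower.

From electronic energy to free energy the dimethoxyboryl member's barrier moves by +15.9 kcal/mol and the methyl member's by +14.7 kcal/mol; the methyl member's barrier less the dimethoxyboryl member's makes a gap of +5.2 kcal/mol before the change and of +4.0 kcal/mol after, a move of 1.2 kcal/mol.

With 168 pairs of 123 reactions of this class counted, a barrier's move has a median size of 14.9 kcal/mol, a gap's move one of 0.4 kcal/mol, and eight of ten gaps move by no more than 0.7 kcal/mol; the order that is called in electronic energy, in 120 pairs, stands in free energy in 109, is turned round in 1 and is too close to call in 10; the class's count takes in this pair too.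

If a further pair of this class is in question, carry the gap over from electronic energy to free energy unchanged and allow 0.7 kcal/mol, which covers eight cases of ten; the barriers themselves move at least twice as far: 14.9 kcal/mol in the median against 0.4 kcal/mol; none of these numbers says how accurate the harmonic treatment is.

Worked on this pair: a move of 1.2 kcal/mol, beyond the allowance of 0.7 kcal/mol; the pair's order holds: the dimethoxyboryl member has the lower barrier in electronic energy and in free energy.

How often such an estimate holds was counted on some computed cases of the class; for further cases it may hold less often.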